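`C[C@@H:9]1[CH2:10][C@@H:4]2[CH:1]=[CH:8][C@H:5]1[CH:6]=[CH:7]2>>C[CH:9]=[CH2:10].[cH:4]1[cH:1][cH:8][cH:5][cH:6][cH:7]1`

`N#CC[C@@H:9]1[CH2:10][C@H:4]2[CH:1]=[CH:8][C@@H:5]1[CH:6]=[CH:7]2>>N#CC[CH:9]=[CH2:10].[cH:4]1[cH:1][cH:8][cH:5][cH:6][cH:7]1`

One class holds both reactions shown: taken from left to right as drawn, either one is a retro-Diels-Alder loss of an alkene from a bicyclooctadiene to an arene.

Both reactions share one framework: a six-membered ring of C4, C1, C8, C5, C6 and C7, bridged across C4 and C5 by the two-carbon unit C9-C10. Each left-hand side is a single molecule; each right-hand side is two molecules, benzene and an alkene. In each reaction two bonds break, C4-C10 and C5-C9, and C9 and C10 end up in the alkene. C9-C10 rises to a double bond. In the six-membered ring, C4-C1, C4-C7, C8-C5 and C5-C6 gain double-bond character, and C1-C8 and C6-C7, the two double bonds of the left-hand side, become benzene ring bonds.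

The one change between the members is the group on C9. The methyl member has a methyl group there, and its alkene is propene. The cyanomethyl member has a cyanomethyl group there, and its alkene carries that group on C9. On both sides the group sits directly on C9, an atom whose bonds change. In the cyanomethyl member, the cyano group stands on the methylene carbon bonded to C9, one carbon away from C9.

For both members the reaction energy is taken between the separate, relaxed molecules of the two sides, right-hand side less left-hand side; lower means more negative or less positive, and a lower member is named only where the two differ by more than 1.0 kcal/mol; neither the kind of energy nor the medium changes: each number is an electronic reaction energy in the gas phase; structures are not part of the comparison: reactants and products are those optimised at B3LYP-D3(BJ)/def2-SVP for both levels.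

For the reaction energy at B3LYP/def2-SVP the calculation returns -14.8 kcal/mol for the methyl member and -12.8 kcal/mol for the cyanomethyl member: a difference of 2.0 kcal/mol, and the methyl member lies lower.

At B3LYP-D3(BJ)/def2-SVP the reaction energy of the methyl member is -6.5 kcal/mol and that of the cyanomethyl member -3.9 kcal/mol; the methyl member's reaction energy is the lower of the two, by 2.6 kcal/mol.

The cyanomethyl member's reaction energy less the methyl member's equals the energy of an exchange on paper, in which the cyanomethyl member's reaction runs forwards and the methyl member's backwards.

The shifts from B3LYP/def2-SVP to B3LYP-D3(BJ)/def2-SVP are +8.3 kcal/mol (the methyl member) and +8.9 kcal/mol (the cyanomethyl member); with its sign, the difference is +2.0 kcal/mol before and +2.6 kcal/mol after the change, 0.6 kcal/mol apart.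

From 110 reactions of this class 130 pairs were formed and counted: the median sizes are 8.3 kcal/mol for the shift of a reaction energy and 0.2 kcal/mol for the change of a difference; in eight pairs out of ten the change stays at 1.0 kcal/mol or less; a lower member can be named at B3LYP/def2-SVP in 65 pairs: at B3LYP-D3(BJ)/def2-SVP the same member is lower in 61, the other in none, and the call is too close in 4; this pair is one of the pairs counted for the class.

Looking ahead to the next pair of this class, the difference at B3LYP/def2-SVP serves as the estimate at B3LYP-D3(BJ)/def2-SVP, to within 1.0 kcal/mol eight times out of ten; in 61 of the 65 ranked pairs the lower member stays the same; for a single reaction energy the median shift is 8.3 kcal/mol: at least twice a difference's 0.2 kcal/mol; whether either level is right in itself, these counts do not say.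

Carried over unchanged, this pair's difference would be off by 0.6 kcal/mol, within the 1.0 kcal/mol allowed; the methyl member stays the lower member, at B3LYP/def2-SVP and at B3LYP-D3(BJ)/def2-SVP.

How often such an estimate holds was counted on some computed cases of the class; for further cases it may hold less often.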